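Let us put on the board what the forecaster could see, and what not. It had the two drawn structures, the list of bonds that change, and the level and medium. It had no number from any calculation.

The reactant is `C[O:6][CH2:4][C@@H:7]1C[O:1]1`, a three-membered ring of O1, C7 and one further carbon, with the methylene C4 hanging on C7 and carrying the methoxy oxygen O6. The product is `C[O:6][CH:7]1C[O:1][CH2:4]1`, a four-membered ring in which O1 sits on C4 and O6 sits on C7. Between the two drawings C7-O6 forms and C4-O1 forms, while C7-O1 breaks and C4-O6 breaks. The two oxygens swap carbons, and the four reacting atoms make a ring of four.

Now the reasoning from the structures alone. The forecaster pictured a four-centre arrangement in which each oxygen would bridge both carbons at once. It reasoned that such a swap of two single bonds between saturated carbons should be costly, because the old bonds would have to be given up to a large extent before the new ones could form. The forecaster thought the methyl group on O6 would offer no help, so that no charged stabilisation of the stretched bonds was expected. The forecaster judged the small ring of the reactant and the small ring of the product to be about equally burdened, so the two sides should lie close in energy. From that it inferred that the transition state should be central. For the two bonds at C7 it expected both to be stretched to about the same length, and it guessed that the breaking one would be a little shorter than the forming one. The barrier was expected to be one that no uncatalysed thermal process would manage.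

What does the calculation give? We look at the geometry of the saddle point before anything else, and it shows C7-O6 at 1.71 Å and C4-O1 at 2.31 Å and C7-O1 at 2.02 Å and C4-O6 at 1.89 Å at the transition state. The guess that the breaking bond at C7 would be a little shorter than the forming one does not hold: C7-O1 is clearly the longer of the two. We want the two oxygens at C7 side by side, and for that we say what our measures are: the bond orders are of Wiberg's kind, in the IAO basis and the charges are IAO charges, at B3LYP-D3(BJ)/def2-SVP on the data set's geometries. The calculation gives C7-O6 with a bond order of 0.57 at the transition state and C7-O1 with a bond order of 0.23. On how far each of these has come: C7-O6 has made 56% of its change in bond order, and C7-O1 has made 77% of its change in bond order. At the other carbon, C4, we find that C4-O6 has made 55% of its change in bond order, and C4-O1 has made 29% of its change in bond order. Over the whole ring of four, on average the four forming and breaking bonds stand at 54% of their change in bond order. The epoxide oxygen carries a charge of -0.59 e on O1, and the ether oxygen carries a charge of -0.38 e on O6.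

Now we need energies, and a convention for them: energies are given in electronic energy at B3LYP-D3/TZVP in the gas phase, unless something else is named, and a barrier is counted from the reactant as the data set optimised it on its own. The RGD1 data set gives the energies, at B3LYP-D3/TZVP; ours, on the set's geometries, are the bond orders and charges, at B3LYP-D3(BJ)/def2-SVP; the set assigned the saddle point to this reaction with a trained classifier, and it reports no path followed from it at a DFT level. The calculation gives a barrier of 72.3 kcal/mol in electronic energy at B3LYP-D3/TZVP in the gas phase (above the reactant as the data set optimised it on its own). For the two sides against each other it gives a reaction energy in electronic energy at B3LYP-D3/TZVP in the gas phase (between the molecules of the two sides, each as the data set optimised it on its own) that comes to -1.3 kcal/mol. For the back reaction it gives a 73.6 kcal/mol reverse barrier in electronic energy at B3LYP-D3/TZVP in the gas phase (above the product as the data set optimised it on its own).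

That leaves the items one by one. On the height: the blind forecast of 60.0 kcal/mol for the barrier in electronic energy at B3LYP-D3/TZVP in the gas phase (above the reactant as the data set optimised it on its own) lies 12.3 kcal/mol under the calculated value. On the place of the saddle point between the two sides: the blind forecast that the transition state would be central holds: this is a central transition state. On the forming bond at C7: the blind forecast of 2.02 Å for C7-O6 at the transition state is 0.31 Å longer than the calculated value. On the breaking bond at C7: the forecast of 1.95 Å for C7-O1 is 0.07 Å shorter than the calculated value and counts as a hit.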